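Start with what sits on the reacting atoms in the drawing: `C[Se@@:6](=[O:4])[C@:8](C)(CCc1ccco1)[CH3:9]>>C[Se:6][OH:4].C[C:8](CCc1ccco1)=[CH2:9]`. As drawn, from left to right, this step is a selenoxide syn elimination. Se6 carries a methyl group and the carbon C8, and it is double-bonded to the oxygen O4. C8 carries Se6, two methyl groups and a two-carbon chain. One of those two methyl groups is C9, and H9 is one of its three hydrogens. The chain ends on a furan, a five-membered ring of four carbons and one oxygen, and it joins that ring at the carbon next to the ring oxygen. In the step, H9 passes from C9 to O4: H9-C9 breaks and H9-O4 forms. C8-Se6 breaks as well, which takes the selenium off the carbon skeleton. C8-C9 rises to a double bond. One product is a small selenium compound in which Se6 keeps its methyl group and is singly bonded to O4, and O4 carries the former H9. The other product is an alkene with C9 as its methylene end. Barriers are heights above the reactant at its lowest located minimum; every structure stays as optimised in the gas phase; a solvent model changes the energy alone; the level is B3LYP-D3(BJ)/def2-SVP throughout, and the kind of energy is electronic. This step's barrier is 17.5 kcal/mol in the gas phase and 20.1 kcal/mol in a conductor-like polarizable continuum model of acetonitrile; that makes a shift of +2.6 kcal/mol. Looking at all 134 counted steps of this class, a median shift of +2.1 kcal/mol is found, and a span of +0.8 kcal/mol to +3.0 kcal/mol for eight of ten; this step belongs to those counted and lies within that span. When a further step of the class is taken up, add 2.1 kcal/mol to the value in the gas phase, and the result estimates that step's barrier in the conductor-like model of acetonitrile, in most cases within 1.3 kcal/mol, the span's greatest distance from the median; no error of a continuum model is in that margin, only the spread of the shift; with 1.3 kcal/mol of margin on 2.1 kcal/mol, eight cases of ten share the sign of the shift, while its size runs from +0.8 kcal/mol to +3.0 kcal/mol. On the present step 17.5 kcal/mol plus 2.1 kcal/mol comes out at 19.6 kcal/mol; in the conductor-like model of acetonitrile the calculation finds 20.1 kcal/mol; the two lie 0.5 kcal/mol apart, inside the margin; had nothing been added, 2.6 kcal/mol would lie between the two.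

How often such an estimate holds was counted on some computed cases of the class; for further cases it may hold less often.

B3LYP-D3(BJ)/def2-SVP puts this step's gas-phase barrier too low: on the same geometries ωB97M-V/def2-TZVP gives 25.9 kcal/mol.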